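What can be read off the drawn structures before any energy is asked for? The starting dienol is `C[C:8](C)=[CH:1]/[CH:5]=[CH:3]/O`. C8 carries two methyl groups and is joined by a double bond to C1. C3 carries the hydroxyl group and a hydrogen. C1 and C5 each carry one hydrogen and lie between the two ends.

Which bonds must change? C8-C3 forms, and with it a ring of four atoms closes: C8, C1, C5 and C3. C8-C1 drops to a single bond, C1-C5 rises to a double bond, and C3-C5 drops to a single bond. This list holds for both paths. What, then, tells their drawings apart? Path 1 is drawn to `C[C:8]1(C)[CH:1]=[CH:5][C@H:3]1O`, with a handedness named at C3. Path 2 is drawn to `CC1(C)C=CC1O`, where the handedness at that carbon is left unnamed. The two paths are one and the same reaction, which gives both enantiomers, and any gap between their numbers comes only from the shapes of the structures computed, not from the hand or stereo mark drawn.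

What would one expect from this alone? The forecaster reasoned that C8 could not become a stereocentre with two identical methyl groups on it, so that C3 would be the only one in the product. It reasoned that the two senses of rotation of the diene ends would give the two mirror-image forms of one hydroxycyclobutene. The transition structures should then be mirror images as well, the forecaster argued, because the reactant is achiral and a gas-phase calculation holds no chiral influence. Mirror images should have identical electronic energies, and whatever the substituents do to the barrier was expected to act alike on both paths.

A sceptic wants the geometry before the energy. How far apart are the ring-closing carbons at each saddle point? The calculation gives C8-C3 at 2.18 Å at the transition state of path 1 and C8-C3 at 2.18 Å at the transition state of path 2. Set side by side, C8-C3 at the transition state of path 1, 2.18 Å, and that bond at the transition state of path 2, 2.18 Å, are about the same. Where along the way does the saddle point lie? According to the calculation, the transition state is central in both paths.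

Now the energies, and what must be known about them beforehand is the convention: unless something else is named, an energy here is an electronic energy at ωB97M-V/def2-TZVP on geometries from B3LYP-D3(BJ)/def2-SVP in the gas phase, and a barrier is counted from the minimum at the reactant end of the path. How high is each climb from the common dienol? On the forecast, the blind forecast that the two barriers would come out about the same holds: the barrier in electronic energy above the minimum at the reactant end of the path at ωB97M-V/def2-TZVP//B3LYP-D3(BJ)/def2-SVP in the gas phase on path 1, 39.6 kcal/mol, and that on path 2, 39.6 kcal/mol, are about the same. What does the gap come to? The calculation finds that the barrier in electronic energy above the minimum at the reactant end of the path at ωB97M-V/def2-TZVP//B3LYP-D3(BJ)/def2-SVP in the gas phase of path 2 and that of path 1 lie 0.0 kcal/mol apart, which counts as about the same. Does the geometry's own level tell the two apart? There the calculation gives a barrier of 40.0 kcal/mol in electronic energy above the minimum at the reactant end of the path at B3LYP-D3(BJ)/def2-SVP in the gas phase on path 1, and beside it a barrier of 40.0 kcal/mol in electronic energy above the minimum at the reactant end of the path at B3LYP-D3(BJ)/def2-SVP in the gas phase on path 2. What of the far ends of the two paths? By the calculation, the reaction energy in electronic energy between the minima at the two ends of the path at ωB97M-V/def2-TZVP//B3LYP-D3(BJ)/def2-SVP in the gas phase on path 1, 9.6 kcal/mol, and that on path 2, 9.6 kcal/mol, are about the same.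

Can a winner be named? Only every second level among those tried names the same one, and at ωB97M-V/def2-TZVP path 2 and path 1 lie too close to name a winner. Since they are the same reaction, there is no choice between products to be made at any level.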